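`COC[C@@H:3]1[CH:6]=[CH:5][CH2:1][O:4][S@:9]1=O>>COC/[CH:3]=[CH:6]/[CH:5]=[CH2:1].O=[S:9]=[O:4]`

`O=C(C(F)(F)F)[C@@H:3]1[CH:6]=[CH:5][CH2:1][O:4][S@:9]1=O>>O=C(C(F)(F)F)/[CH:3]=[CH:6]/[CH:5]=[CH2:1].O=[S:9]=[O:4]`

As drawn, from left to right, either reaction is a retro-hetero-Diels-Alder loss of sulfur dioxide from a sultine to a diene.

The single change between the two structures is the group on C3: the methoxymethyl member carries a methoxymethyl group, attached through its methylene carbon, and the trifluoroacetyl member carries a trifluoroacetyl group, attached through its carbonyl carbon. Everything else in the two reactants is identical. Each reactant is a six-membered ring running through C3, C6, C5, C1, O4 and S9. C6 and C5 share the one carbon-carbon double bond of the ring, C1 is a methylene carbon, and S9 bears a further, doubly bonded oxygen besides its ring bonds to O4 and C3. In both reactions two bonds break, C3-S9 and C1-O4, and no new sigma bond forms between the reacting atoms. C3-C6 and C5-C1 each rise to a double bond, C6-C5 drops to a single bond, and O4-S9 rises to a double bond. The varied group therefore sits directly on a reacting atom, C3, which loses its bond to S9. The products are sulfur dioxide, which contains S9 and O4, and an open-chain diene running from C3 to C1. This diene ends in a methylene at C1 and bears the varied group on C3, with an E double bond between C3 and C6.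

A barrier means, for both members, the height above the reactant at its lowest located minimum; a gap is called only where it is larger than 1.0 kcal/mol; every barrier below is an electronic energy at B3LYP-D3(BJ)/def2-SVP; both media use one set of geometries, optimised in the gas phase.

In the gas phase one finds a barrier of 20.7 kcal/mol for the methoxymethyl member and of 14.1 kcal/mol for the trifluoroacetyl member: the trifluoroacetyl member has the lower barrier, by 6.6 kcal/mol.

In a conductor-like polarizable continuum model of toluene the calculation gives 20.6 kcal/mol for the methoxymethyl member and 14.2 kcal/mol for the trifluoroacetyl member; between the two lies a gap of 6.4 kcal/mol, the trifluoroacetyl member being the lower.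

Between the gas phase and the conductor-like model of toluene the two barriers move by -0.1 kcal/mol (the methoxymethyl member) and +0.1 kcal/mol (the trifluoroacetyl member): the gap (the trifluoroacetyl member's barrier less the methoxymethyl member's) goes from -6.6 kcal/mol to -6.4 kcal/mol and so moves by 0.2 kcal/mol.

For the 289 pairs counted in this class, which 249 reactions make up, by size, the median move is 0.3 kcal/mol for a barrier and 0.2 kcal/mol for a gap, and eight gaps of ten move by 0.5 kcal/mol or less; where the gap is called in the gas phase, in 148 pairs, the order holds in the conductor-like model of toluene in 138, turns in none and is too close to call in 10; this pair is among those counted.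

Should a further pair of this class come up, the gap in the gas phase carries over to the conductor-like model of toluene as it is, within 0.5 kcal/mol in eight cases of ten; the barriers themselves move somewhat further: 0.3 kcal/mol in the median against 0.2 kcal/mol, less than twice as far; the 0.5 kcal/mol comes from the spread of the gaps' moves and says nothing of the error of the continuum model.

Worked on this pair: a move of 0.2 kcal/mol, within the allowance of 0.5 kcal/mol; the pair's order holds: the trifluoroacetyl member has the lower barrier in the gas phase and in the conductor-like model of toluene.

How often such an estimate holds was counted on some computed cases of the class; for further cases it may hold less often.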